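The forecaster saw the drawn reactant `COC[C:2]1=[CH:5][CH:4]=[CH:6]C[CH2:8]1`, the drawn product `COC[C:2]1=[CH:8]C[CH2:6][CH:4]=[CH:5]1`, the list of bonds that change, and the method to be used. It saw no energy, no optimised geometry and no frequency.

What do the drawings alone say? The reactant is a six-membered ring that holds a conjugated diene and carries a methoxymethyl group on C2. H8 sits on C8, the saturated ring carbon next to C2. In the product the former H8 sits on C6, the other end of the diene. H8-C8 breaks and H8-C6 forms. C8-C2 rises to a double bond and C2-C5 drops to a single bond. C5-C4 rises to a double bond and C4-C6 drops to a single bond. C2 is a diene carbon on both sides of the arrow.

Where along the path would the saddle point lie? The forecaster reasoned that the methoxymethyl group stays on a diene carbon throughout and should not shift the energy balance much. It reasoned that the two ring dienes are of the same type and should lie close in energy. The transition state was therefore expected near the midpoint of the path, with the hydrogen roughly equidistant from its two carbons.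

How stretched would the two bonds to hydrogen be? The forecaster expected both to be partial bonds, lengthened to almost the same value.

How high would the barrier be? The forecaster thought that a strong bond to hydrogen has to be partly broken, and that this should make the shift demanding. It reasoned that the ring already brings C8 and C6 close, and that this should keep the entropic cost small.

Now the calculation, beginning with geometry. At the start of the path the optimised structure has H8-C8 at 1.11 Å at the reactant end of the path. The saddle point is marked by a single imaginary frequency of 1522i cm-1. There the breaking bond appears as H8-C8 at 1.53 Å at the transition state. On this bond, the forecast of 1.42 Å for H8-C8 was 0.11 Å too short, which counts as a hit.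

What of the new bond? The same structure has H8-C6 at 1.51 Å. The forecast of 1.43 Å for H8-C6 was 0.08 Å too short, which counts as a hit.

How do the two move in the imaginary mode? In it H8-C6 makes up 51% of the stretching of the two forming and breaking bonds in the imaginary mode, and H8-C8 makes up 49% of the stretching of the two forming and breaking bonds in the imaginary mode.

How far has the bonding changed at that point? A word on definitions comes before the answer: charges are IAO charges and bond orders are Wiberg bond orders in the IAO basis, at B3LYP-D3(BJ)/def2-SVP. By that measure H8-C8 has covered 54% of the way to its product bond order at the transition state, and H8-C6 has covered 47% of the way to its product bond order. For the pair, the two forming and breaking bonds have made 51% of their change in bond order on average. The four ring bonds show a C8-C2 bond order of 1.37, a C2-C5 bond order of 1.41 and a C5-C4 bond order of 1.45, along with a C4-C6 bond order of 1.39. As to the course of the path, the path runs in one stage, and along the path H8-C8 and H8-C6 change together. Concerning the place of the saddle point, the blind forecast that the transition state would be central holds: the transition state is central.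

What remains is the energy, and its convention is this: unless something else is named, an energy here is a free energy (low modes after Grimme, 1 M) at ωB97M-V/def2-TZVP on geometries from B3LYP-D3(BJ)/def2-SVP in the gas phase, and a barrier is counted from the minimum at the reactant end of the path. The two ends of the path are separated by a reaction energy of 1.9 kcal/mol in free energy (low modes after Grimme, 1 M) between the minima at the two ends of the path at ωB97M-V/def2-TZVP//B3LYP-D3(BJ)/def2-SVP in the gas phase. The climb to the saddle point comes out as a barrier of 42.3 kcal/mol in free energy (low modes after Grimme, 1 M) above the minimum at the reactant end of the path at ωB97M-V/def2-TZVP//B3LYP-D3(BJ)/def2-SVP in the gas phase. Against that value, the blind forecast of 27.0 kcal/mol for the barrier in free energy (low modes after Grimme, 1 M) above the minimum at the reactant end of the path at ωB97M-V/def2-TZVP//B3LYP-D3(BJ)/def2-SVP in the gas phase was 15.3 kcal/mol too low.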